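What happens to the bonds in the step `C[C:8](C)=[S+:4][O-:1].CCOC(=O)[C:9]#[CH:6]>>CCOC(=O)[C:9]1=[CH:6][O:1][S:4][C:8]1(C)C`, and how high is its barrier?

The ring of atoms in which the bonds change has five members at the saddle point: C8, S4, O1, C6 and C9. Three of these atoms come from `C[C:8](C)=[S+:4][O-:1]`, where they form a chain. C8 carries two methyl groups and is double-bonded to S4, S4 bears a formal positive charge, and O1, singly bonded to S4, bears a formal negative charge. The chain therefore has two ends, C8 and O1, with S4 between them. The other two atoms come from `[CH:6]#[C:9]C(=O)OCC`, where they are the two ends of a triple bond: C9 carries the ester group and C6 carries one hydrogen.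

Two ends meet two ends, and the labels say which meets which. C8-C9 forms, joining the carbon with the two methyl groups to the carbon with the ester group. O1-C6 forms in the same step, joining the oxygen to the carbon with the hydrogen. C8-S4 drops to a single bond, and C9-C6 ends as a double bond. The result is `CCOC(=O)[C:9]1=[CH:6][O:1][S:4][C:8]1(C)C`, whose drawn ring has five atoms, in the sequence C9, C6, O1, S4, C8, closing back on C9. C8 now has four single bonds, to its two methyl groups, to S4 and to C9. The product as drawn carries no formal charges, and its one ring double bond lies between C9 and C6.

No structure was relaxed in a solvent: each number there rests on single points at the gas-phase geometries and is set against the gas phase; energies are electronic, at B3LYP-D3(BJ)/def2-SVP, the barrier counted from the complex of the two partners; 0.5 kcal/mol or less counts as about the same. The calculation finds a barrier of 17.3 kcal/mol in the gas phase for this step. The ester group stays on C9 from start to finish. For acetonitrile, the conductor-like model lowers the barrier by 0.3 kcal/mol; SMD lowers it by 0.9 kcal/mol: the first counts as about the same as in the gas phase. For toluene, the conductor-like model lowers the barrier by 0.2 kcal/mol; SMD lowers it by 0.5 kcal/mol: both count as about the same as in the gas phase. Between the two solvents in the conductor-like model the barrier differs by 0.1 kcal/mol, which counts as about the same. By charge is meant the IAO charge. The labelled atoms are O1, S4 and C8 of the chain in `C[C:8](C)=[S+:4][O-:1]` and C9 and C6 of the triple bond in `[CH:6]#[C:9]C(=O)OCC`: at them C8-C9 and O1-C6 form, C8-S4 drops to a single bond and C9-C6 ends as a double bond. The labelled atoms bear 0.45 e less charge, whatever its sign, at the transition state than at the reactant end of the path. Of every 100 steps computed alike whose labelled atoms bear over 0.10 e less charge, signs aside, at the transition state, acetonitrile in the conductor-like model lowers the barrier in 31, leaves it about the same in 36 and raises it in 33: this step is one of the 36 with about the same barrier; in SMD acetonitrile lowers this step's barrier. A basis as small as def2-SVP describes oxidised sulfur poorly. For steps of this kind the more reliable ωB97M-V/def2-TZVP puts the gas-phase barrier about 7 kcal/mol higher than B3LYP-D3(BJ)/def2-SVP does, which would make it about 24 kcal/mol for this step.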